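On seeing the structures, the forecaster thought of one molecule handing something over to the other. The drawing is this: `C[C@@H:4](c1ccoc1)[OH:3].C1CC1[N:5]=[CH2:2]>>C[C:4](c1ccoc1)=[O:3].C1CC1[NH:5][CH3:2]`. The step drawn here, read from left to right, is an uncatalysed transfer of two hydrogens from an alcohol to an imine. Partner A is `C[C@H:4]([OH:3])c1ccoc1`, which bears O3, C4, H3 and H4, and partner B is `[CH2:2]=[N:5]C1CC1`, which bears C2 and N5.

Start with what the drawing shows. In partner A, C4 carries a methyl group, H4, the hydroxyl oxygen O3 and a five-membered ring with one oxygen in it, and O3 carries H3. In partner B, C2 is a methylene end joined by a double bond to N5, and N5 carries the cyclopropyl group. H4 has to leave C4 and end up on C2, and H3 has to leave O3 and end up on N5. The bonds O3-H3 and H4-C4 break, while H3-N5 and H4-C2 form. C4-O3 rises to a double bond and C2-N5 drops to a single bond.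

The forecaster pictured both hydrogens moving within one cyclic arrangement. It reasoned that the two motions would reinforce each other. The forecaster thought that O3 would release H3 more willingly as H4 left C4. It expected the ring on C4 to ease the removal of H4 as a hydride, and the methyl group should add a little help. The cyclopropyl group should leave N5 open to the arriving proton. The unsubstituted methylene end at C2 should take up the hydride readily. The reaction should give off some energy, since a conjugated ketone and a saturated amine would form. Even so, the forecaster argued that a double transfer with no catalyst would still have a barrier to climb because two bonds would have to stretch at once. The forecaster guessed a figure for that barrier. The transition state should sit near the middle of the path, given a moderate release of energy. The forecaster guessed one length for the breaking H4-C4 bond and another for the forming H3-N5 bond.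

Now to the calculation. Here the level is ωB97M-V/def2-TZVP//B3LYP-D3(BJ)/def2-SVP in the gas phase, energies are told in electronic energy and a barrier is measured from the separated molecules, save where something else is named. Along the path, the path runs in one stage. For the overall change, the calculation finds a -13.7 kcal/mol reaction energy between the separate, relaxed molecules of the two sides, in electronic energy at ωB97M-V/def2-TZVP//B3LYP-D3(BJ)/def2-SVP in the gas phase. The step itself costs a barrier of 28.2 kcal/mol above the separated molecules, in electronic energy at ωB97M-V/def2-TZVP//B3LYP-D3(BJ)/def2-SVP in the gas phase. The blind forecast of 32.0 kcal/mol for the barrier in electronic energy above the separated molecules at ωB97M-V/def2-TZVP//B3LYP-D3(BJ)/def2-SVP in the gas phase came out 3.8 kcal/mol too high.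

Turning to the frontier orbitals, the gap from the HOMO of partner B to the LUMO of partner A at B3LYP-D3(BJ)/def2-SVP, 7.1 eV, is larger than the gap from the HOMO of partner A to the LUMO of partner B at B3LYP-D3(BJ)/def2-SVP, 6.1 eV.

Next comes the saddle point itself, bond by bond. The carbon C4 starts with H4-C4 measuring 1.11 Å at the reactant end of the path, and the optimised structure has H4-C4 measuring 1.31 Å at the transition state. The forecast of 1.38 Å for H4-C4 came out 0.07 Å too long, which counts as a hit. At the nitrogen, the optimised structure has H3-N5 measuring 1.20 Å, and the path ends with H3-N5 measuring 1.02 Å at the product end of the path. The blind forecast of 1.30 Å for H3-N5 at the transition state came out 0.10 Å too long, which counts as a hit. The two remaining bonds of the exchange stand at O3-H3 measuring 1.28 Å and H4-C2 measuring 1.46 Å.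

How far has each bond come? By bond order is meant the Wiberg bond order in the IAO basis, by charge the IAO charge, at B3LYP-D3(BJ)/def2-SVP. The two bonds between heavy atoms show a C4-O3 bond order of 1.25 at the transition state and a C2-N5 bond order of 1.42. For H4, H4-C4 has covered 43% of the way to its product bond order, and H4-C2 has covered 41% of the way to its product bond order. H4-C4 and H4-C2 are about equally far along at the transition state. For H3, O3-H3 has covered 53% of the way to its product bond order at the transition state, and H3-N5 has covered 53% of the way to its product bond order. At the transition state, O3-H3 and H3-N5 are about equally far along. On average the four forming and breaking bonds stand at 47% of their change in bond order at the transition state. Alongside this stands a synchronicity of 0.92 at the transition state. As for the look of the transition state, the blind forecast that the transition state would be central holds: this is a central transition state.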